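When `C/[CH:2]=[CH:1]/[CH:6]=[CH:7]/Cl` meets `Fc1c(F)c(F)c(C[CH:5]=[O:4])c(F)c1F`, which end of the diene takes the oxygen O4?

I start by reading the atoms. C2 carries the methyl group. C7 carries the chlorine. C5 is the aldehyde carbon, and a methylene links it to the pentafluorophenyl ring. I write out one way of joining them: `C/[CH:2]=[CH:1]/[CH:6]=[CH:7]/Cl.Fc1c(F)c(F)c(C[CH:5]=[O:4])c(F)c1F>>C[C@@H:2]1[CH:1]=[CH:6][C@H:7](Cl)[C@H:5](Cc2c(F)c(F)c(F)c(F)c2F)[O:4]1`. Two bonds form in it, C7-C5 and C2-O4. O4 lands on the methyl end. Paths 3 and 4 run this way.

The other orientation is just as easy to draw. C2-C5 and C7-O4 form, and O4 lands on the chlorine end, as in `C[C@@H]1C=C[C@H](Cl)O[C@@H]1Cc1c(F)c(F)c(F)c(F)c1F`. Paths 1 and 2 run that way.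

The fork has a second branch. Path 3 and path 1 go by the name endo. Path 4 and path 2 go by the name exo. On every path the reacting atoms form a ring of six atoms at the transition state. The rest of the bookkeeping I can do from the drawing of path 3. C6-C1 rises to a double bond. C1-C2 drops to a single bond. C7-C6 drops to a single bond. C5-O4 drops to a single bond.

Two questions stand open. Which of the four paths has the lowest barrier? And how far apart do endo and exo stand within one orientation?

I go path by path, and I need a yardstick for bond progress. By bond order is meant the Wiberg bond order in the IAO basis, at B3LYP-D3(BJ)/def2-SVP.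

I take path 3. Its optimised structure has C7-C5 at 2.04 Å and C2-O4 at 2.01 Å at the transition state of path 3. How far have the new bonds come? C7-C5 stands at 49% of its change in bond order, and C2-O4 stands at 38% of its change in bond order. Now I need an energy scale. Energies are given in electronic energy at ωB97M-V/def2-TZVP//B3LYP-D3(BJ)/def2-SVP in the gas phase and a barrier is counted from the separated molecules, unless something else is named. For this saddle point the calculation gives a 20.7 kcal/mol barrier in electronic energy above the separated molecules at ωB97M-V/def2-TZVP//B3LYP-D3(BJ)/def2-SVP in the gas phase on path 3.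

I switch orientation and stay endo: path 1. The optimised structure has C2-C5 at 1.98 Å and C7-O4 at 2.05 Å at the transition state of path 1. Progress next: C2-C5 stands at 52% of its change in bond order, and C7-O4 stands at 31% of its change in bond order. This saddle point comes to a 22.5 kcal/mol barrier in electronic energy above the separated molecules at ωB97M-V/def2-TZVP//B3LYP-D3(BJ)/def2-SVP in the gas phase on path 1.

Back to O4 on C2, now exo: path 4. The computed structure has C7-C5 at 2.12 Å and C2-O4 at 2.00 Å at the transition state of path 4. Again I ask for progress: C7-C5 stands at 45% of its change in bond order, and C2-O4 stands at 38% of its change in bond order. Here I read a 23.5 kcal/mol barrier in electronic energy above the separated molecules at ωB97M-V/def2-TZVP//B3LYP-D3(BJ)/def2-SVP in the gas phase on path 4.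

One branch remains, with O4 on C7 and the exo name: path 2. Its structure has C2-C5 at 2.04 Å and C7-O4 at 2.01 Å at the transition state of path 2. Once more, progress: C2-C5 stands at 49% of its change in bond order, and C7-O4 stands at 34% of its change in bond order. The calculation comes to a 25.0 kcal/mol barrier in electronic energy above the separated molecules at ωB97M-V/def2-TZVP//B3LYP-D3(BJ)/def2-SVP in the gas phase on path 2.

Now I set the four side by side. The lowest barrier in electronic energy above the separated molecules at ωB97M-V/def2-TZVP//B3LYP-D3(BJ)/def2-SVP in the gas phase in the series is 20.7 kcal/mol, on path 3, and the highest barrier in electronic energy above the separated molecules at ωB97M-V/def2-TZVP//B3LYP-D3(BJ)/def2-SVP in the gas phase in the series is 25.0 kcal/mol, on path 2. Across the four paths I have a range of 4.3 kcal/mol between the lowest and the highest value of the barrier in electronic energy above the separated molecules at ωB97M-V/def2-TZVP//B3LYP-D3(BJ)/def2-SVP in the gas phase in the series.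

The two endo paths come next. From path 3 to path 1 the barrier in electronic energy above the separated molecules at ωB97M-V/def2-TZVP//B3LYP-D3(BJ)/def2-SVP in the gas phase goes up by 1.8 kcal/mol, from 20.7 kcal/mol to 22.5 kcal/mol. Path 3 is favoured over path 1, of the paths computed.

Now endo against exo, one orientation at a time. With O4 on C2, the barrier in electronic energy above the separated molecules at ωB97M-V/def2-TZVP//B3LYP-D3(BJ)/def2-SVP in the gas phase on path 3, 20.7 kcal/mol, is lower than that on path 4, 23.5 kcal/mol. With O4 on C7, the barrier in electronic energy above the separated molecules at ωB97M-V/def2-TZVP//B3LYP-D3(BJ)/def2-SVP in the gas phase on path 1, 22.5 kcal/mol, is lower than that on path 2, 25.0 kcal/mol.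

What sets the saddle points apart? I ask about their place along the path. The transition state is central in all four paths. Does one of the new bonds stand apart anywhere? At the transition state of path 1, C7-O4 is less advanced than C2-C5.

I finish with the products of the four paths. In rising order of the reaction energy in electronic energy between the separate, relaxed molecules of the two sides at ωB97M-V/def2-TZVP//B3LYP-D3(BJ)/def2-SVP in the gas phase: path 2, -32.1 kcal/mol; path 3, -30.3 kcal/mol, and path 4, -30.2 kcal/mol, about the same; path 1, -27.6 kcal/mol.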